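Start by reading off which groups sit at the reacting atoms of this step: `O=[N+]([O-])c1ccc([C@@H:2]2[CH:8]=[CH:3][O:7]2)cc1>>O=[N+]([O-])c1ccc(/[CH:2]=[CH:8]/[CH:3]=[O:7])cc1`. The step drawn here, read from left to right, is a four-electron ring opening of a 2H-oxete. What stands on the left? A single molecule, a four-membered ring made of C2, C8, C3 and O7, with a para-nitrophenyl group and one hydrogen on C2, which is a stereocentre as drawn. C8 and C3 are the two alkene carbons of the ring, each with one hydrogen, and O7 is its one heteroatom. And what stands on the right? A single molecule again, this time an open chain in which C2, C8 and C3 run in a row from the para-nitrophenyl group to an aldehyde, with O7 as the aldehyde oxygen. Which bond breaks? O7-C2 breaks, and the ring is gone with it. Does any pair of atoms that stood apart on the left end up bonded on the right? No, the other changes are changes of order between atoms that are already neighbours. O7-C3 rises to a double bond. C8-C2 rises to a double bond, drawn trans. C3-C8 drops to a single bond. C2 is no stereocentre on the right. Everything here is at B3LYP-D3(BJ)/def2-SVP in the gas phase, the geometries and harmonic frequencies too; both reaction energies are differences between the reactant and the product, each at its lowest located minimum, product side less reactant side; throughout this class one molecule becomes another; free energies are for ideal gases at 298.15 K, each species at 1 atm. The electronic reaction energy of this step, -32.9 kcal/mol, becomes -33.7 kcal/mol in free energy: the correction amounts to -0.8 kcal/mol. The entropy term alone comes to -0.9 kcal/mol: as many molecules leave as entered, and what changes is mostly vibration; beside the entropy term stands +0.1 kcal/mol of zero-point energy and thermal enthalpy. Over all 14,077 computed steps in which one molecule becomes another, whatever their class, none larger than 26 non-hydrogen atoms, the correction has a median of 0.0 kcal/mol, and four in five lie between -1.7 kcal/mol and +2.8 kcal/mol; for a step whose class is not counted, that gives: the electronic reaction energy as it stands, margin 2.8 kcal/mol. Counting this class alone, 319 steps give a median correction of -1.3 kcal/mol, four in five between -2.0 kcal/mol and -0.7 kcal/mol; this step's own correction lies inside that range. On a further step of the class the estimate of the reaction energy in free energy is its electronic reaction energy less 1.3 kcal/mol, give or take 0.7 kcal/mol (how far that range reaches from its median); the two margins come from how far the corrections scatter; the error of the level itself is in neither. Here the rule by the count of molecules leaves -32.9 kcal/mol as it stands, and the calculation gives -33.7 kcal/mol: a gap of 0.8 kcal/mol, inside that rule's margin of 2.8 kcal/mol. Worked with the class's median, -32.9 kcal/mol less 1.3 kcal/mol comes to -34.2 kcal/mol, 0.5 kcal/mol from the computed -33.7 kcal/mol, inside the class's margin of 0.7 kcal/mol; the nearer estimate is the class's.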